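The forecaster thought at once of a ring that throws out its carbonyl carbon. Let us put the structure on the board and go through it slowly. We have `Clc1ccccc1[C:1]1=[CH:3][CH2:4][C:6](=[O:7])[CH2:5]1`, a five-membered ring made of C1, C3, C4, C6 and C5. C6 carries the oxygen O7 and sits between the two methylene carbons C4 and C5. C1 and C3 share the ring double bond, and C1 bears the ortho-chlorophenyl group. On the other side of the arrow stand `[O+:7]#[C-:6]` and `Clc1ccccc1[C:1]([CH:3]=[CH2:4])=[CH2:5]`. Reading the drawings, C4-C6 breaks and C5-C6 breaks. What stays behind is a chain of four carbons with the aryl group still on C1.

Now the reasoning from the structures alone. The forecaster reasoned that both bonds to C6 would be stretched in one event. It reasoned that the carbonyl carbon would have to rehybridise toward the linear state of the free small molecule, and it expected a demanding climb for that. The forecaster thought that the aryl group on C1 would conjugate with the diene being born and ease the climb somewhat, but it thought that the ortho chlorine would twist the arene and blunt this help.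

The two bonds were not expected to be alike. The forecaster argued that C5-C6 should profit from delocalisation into the arene and the ring double bond, since C5 is the neighbour of the aryl-bearing C1, but it was mistaken about the arene: C1 is the middle carbon of the allyl unit, so a charge or radical at C5 spreads to C3 and not into the aryl group. It expected C5-C6 to be the longer of the two at the transition state, with C4-C6 the shorter. As to position, the forecaster judged that both bonds would be stretched past bonding distance yet would still be short of separation, and that the carbonyl would be only partly straightened. From this it expected a transition state midway between the two sides.

We turn to the calculation, and we start with geometry, one bond at a time. In the ring we begin from C4-C6 measuring 1.53 Å at the reactant end of the path and C5-C6 measuring 1.53 Å. At the saddle point the optimised structure has C4-C6 measuring 2.17 Å at the transition state. For this bond, the forecast of 2.05 Å for C4-C6 is 0.12 Å shorter than the calculated value and counts as a hit. Its partner on the aryl side of the ring appears as C5-C6 measuring 2.06 Å. The forecast of 2.30 Å for C5-C6 is 0.24 Å longer than the calculated value. The guess that C5-C6 would be longer than C4-C6 at the transition state does not hold.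

Lengths are one way of asking how much bonding is left, and bond orders are another. A word on conventions before we use them: charges are IAO charges and bond orders are Wiberg bond orders in the IAO basis, at B3LYP-D3(BJ)/def2-SVP. Side by side, the bond order of C5-C6 at the transition state, 0.45, is larger than that of C4-C6, 0.38. The carbon skeleton of the coming diene shows C4-C3 with a bond order of 1.45 at the transition state, C1-C5 with a bond order of 1.36 and C3-C1 with a bond order of 1.37. The departing fragment has C6-O7 with a bond order of 2.24. On C6 itself we find C6 with a charge of 0.40 e at the reactant end of the path and then C6 with a charge of 0.21 e at the transition state. Regarding the shape of the path, the path has a single stage, and the analysis assigns a synchronicity of 0.94 at the transition state.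

How far along does the saddle point sit? Counted in bond order, on average the two breaking bonds stand at 57% of their change in bond order at the transition state. On that question of position, the blind forecast that the transition state would be central holds: the transition state is central.

That leaves the energies, and we need the bookkeeping on the board before we write any of them: energies are given in free energy (harmonic, 1 M) at ωB97M-V/def2-TZVP//B3LYP-D3(BJ)/def2-SVP in the gas phase, unless something else is named, and a barrier is counted from the reactant at its lowest located minimum. For the balance of the two sides we get a 12.2 kcal/mol reaction energy in free energy (harmonic, 1 M) between the separate, relaxed molecules of the two sides at ωB97M-V/def2-TZVP//B3LYP-D3(BJ)/def2-SVP in the gas phase. The height of the saddle point is the last entry, and the computed profile shows a barrier in free energy (harmonic, 1 M) above the reactant at its lowest located minimum at ωB97M-V/def2-TZVP//B3LYP-D3(BJ)/def2-SVP in the gas phase that comes to 53.2 kcal/mol. Set against this number, the blind forecast of 44.0 kcal/mol for the barrier in free energy (harmonic, 1 M) above the reactant at its lowest located minimum at ωB97M-V/def2-TZVP//B3LYP-D3(BJ)/def2-SVP in the gas phase lies 9.2 kcal/mol under the calculated value.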